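What barrier does the step `[O:1]([C@@H:6]1CCCC[C@H:4]1O[C@H]1[C@H](OC(/C=C/c2ccc(O)cc2)=O)[C@H]([C@H](O)[C@@H](CO)O1)O)[C:9](C)=[O:3]>>[O:1]=[C:9]([OH:3])C.O1[C@@H](O[C:4]2CCCC[CH:6]=2)[C@@H]([C@H]([C@@H]([C@H]1CO)O)O)OC(=O)/C=C/c1ccc(O)cc1` have, and how long are the breaking bonds O1-C6 and C4-H4 at its transition state?

The forecaster pictured the carbonyl oxygen O3 reaching across to take H4 from C4 as O1-C6 broke. In kind, the step is a loss of acetic acid from an acetate. The reactant bears the acetate on C6 and a glycosyloxy group on C4, and C6 and C4 are bonded neighbours in the ring. As drawn, O3-H4 forms, O1-C6 breaks and C4-H4 breaks. C9-O3 turns into a single bond, and C9-O1 and C6-C4 each rise to a double bond.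

The forecaster judged that the acetate and the glycosyloxy group were trans on the ring. It reasoned that H4 would therefore lie on the acetate's face. It expected the ring to need a twist bringing O1-C6 and C4-H4 close to eclipsed, at a small cost. The forecaster expected an ion-pair-like transition state with positive charge on C6. The ring secondary carbon should help that charge somewhat. The forecaster argued that the glycosyloxy oxygen on C4 would withdraw electrons and disfavour charge beside it. That oxygen should also acidify H4 a little and conjugate with the developing double bond. The forecaster concluded that these effects would largely cancel with perhaps a small net penalty. The forecaster reasoned that simple secondary acetates would give the yardstick for the barrier. A few rotors should freeze in the cyclic transition state, and the loosening of the breaking bond should offset much of this. The forecaster inferred that the free energy barrier would lie close to the enthalpic one. For the geometry it expected O1-C6 to be far advanced at the transition state and C4-H4 to be only moderately stretched.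

Behind energies and coordinates stands the neural network potential OrbMol v2. The potential was fitted to ωB97M-V with def2-TZVPD. Every electronic energy carries a correction from a small network trained on related steps at the potential's target DFT level. Gas-phase free energy (Grimme's treatment of low modes, 298 K, 1 atm) is meant, counted from the reactant-side minimum.

This step has a barrier that comes to 42.0 kcal/mol. The blind forecast of 46.0 kcal/mol for the barrier came out 4.0 kcal/mol too high. The overall step comes with a -3.1 kcal/mol reaction energy, between the minima at either end, with the products still together as one complex. The barrier is that of a single starting conformer.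

GFN2-xTB supplied the bond orders, of Wiberg's kind. For the new bond the optimised structures give an O3-H4 distance of 0.98 Å in the path's last minimum and O3-H4 at 1.49 Å at the saddle. The same bond carries a bond order of 0.24 for O3-H4. Around the acetate carbon C9, the computation shows a bond order of 1.41 for C9-O3 and a bond order of 1.50 for C9-O1. Between the two ring carbons stands a bond order of 1.30 for C6-C4.

The carbon-oxygen bond that breaks carries a bond order of 0.22 for O1-C6. Its lengths are O1-C6 at 1.46 Å at the reactant end and O1-C6 at 2.19 Å at the saddle. The forecast of 2.25 Å for O1-C6 came out 0.06 Å too long.

The bond from C4 to hydrogen carries a bond order of 0.55 for C4-H4. The computed structures have C4-H4 measuring 1.09 Å at the path's reactant end and C4-H4 at 1.23 Å at the transition state. The guess of 1.30 Å for C4-H4 turned out 0.07 Å too long. The thermal terms come from the uncorrected potential.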